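Notes to self, the trifluoroacetyl member: `C/[N:9]=[N+:6](\C)[N-:2]C(=O)C(F)(F)F.CC[C:4]#[CH:7]>>CC[C:4]1=[CH:7][N:2](C(=O)C(F)(F)F)[N:6](C)[N:9]1C`

The methoxycarbonyl member: `COC(=O)[N-:2]/[N+:6](C)=[N:9]/C.CC[C:4]#[CH:7]>>CC[C:4]1=[CH:7][N:2](C(=O)OC)[N:6](C)[N:9]1C`

The pair shown is made of two reactions of a single class: from left to right as drawn, a 1,3-dipolar cycloaddition of an azimine to an alkyne each time.

The single change between the two: on the carbonyl carbon attached to N2, the trifluoroacetyl member carries a trifluoromethyl group and the methoxycarbonyl member a methoxy group.

Left-hand side, for both members: two separate molecules. One is the azimine, an open chain of three nitrogens, N9, N6 and N2, with a double bond N9-N6, a formal plus charge on N6 and a formal minus charge on N2. N9 and N6 each bear a methyl group, and N2 bears the acyl group. The other is the terminal alkyne, with an ethyl group on C4, a hydrogen on C7 and a triple bond C4-C7.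

Right-hand side, for both members: one molecule, a five-membered ring of N2, N6, N9, C4 and C7, with no formal charges. Two bonds are new: N9-C4 forms and N2-C7 forms. N9-N6 drops to a single bond, and C4-C7 drops to a double bond. No link between two atoms is gone outright.

The acyl group stands on N2 on both sides, directly on an atom whose bonds change: on the left N2 is the charged end of the chain, on the right a ring atom bonded to C7. The part that varies, trifluoromethyl or methoxy, stands one atom further off, on the carbonyl carbon next to N2.

Gas phase and electronic energy are common to the four reaction energies; either member's reaction energy is a difference between the separate, relaxed molecules of the two sides: right-hand side less left-hand side; at neither level is a structure relaxed again: reactants and products stand as optimised at B3LYP-D3(BJ)/def2-SVP; which member has the lower, that is the more negative, reaction energy is said only for differences above 1.0 kcal/mol.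

The trifluoroacetyl member has a reaction energy of -58.8 kcal/mol at M06-2X/def2-TZVP, the methoxycarbonyl member one of -61.0 kcal/mol; the methoxycarbonyl member's reaction energy is the lower of the two, by 2.2 kcal/mol.

Taken at ωB97M-V/def2-TZVP, the reaction energy is -61.2 kcal/mol in the trifluoroacetyl member's case and -63.1 kcal/mol in the methoxycarbonyl member's; the two differ by 1.9 kcal/mol, with the methoxycarbonyl member the lower.

Run the methoxycarbonyl member's reaction forwards and the trifluoroacetyl member's backwards, on paper: the energy of that exchange is the methoxycarbonyl member's reaction energy less the trifluoroacetyl member's.

Putting ωB97M-V/def2-TZVP in place of M06-2X/def2-TZVP shifts the trifluoroacetyl member's reaction energy by -2.4 kcal/mol and the methoxycarbonyl member's by -2.1 kcal/mol; that takes the difference from -2.2 kcal/mol to -1.9 kcal/mol: a change of 0.3 kcal/mol.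

Within the class (570 counted pairs from 377 reactions), the median sizes are 2.8 kcal/mol for the shift of a reaction energy and 0.3 kcal/mol for the change of a difference; in eight pairs out of ten the change stays at 0.7 kcal/mol or less; a lower member can be named at M06-2X/def2-TZVP in 473 pairs: at ωB97M-V/def2-TZVP the same member is lower in 444, the other in none, and the call is too close in 29; this pair was itself counted.

If the pair is a new one of this class, take the difference at ωB97M-V/def2-TZVP to be its value at M06-2X/def2-TZVP: within 0.7 kcal/mol of that value eight times out of ten; the ranking is kept in 444 of 473 ranked pairs; one reaction energy alone shifts by 2.8 kcal/mol in the median, at least double the 0.3 kcal/mol of a difference; the accuracy of either level is not what these counts test.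

Held against that rule, this pair's difference changes by 0.3 kcal/mol, within the rule's 0.7 kcal/mol; at M06-2X/def2-TZVP as at ωB97M-V/def2-TZVP, the lower reaction energy belongs to the methoxycarbonyl member.

How often such an estimate holds was counted on some computed cases of the class; for further cases it may hold less often.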